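`[H]/N=[C:5]([OH:8])\[C:1](C)=[CH:2]\C`

Two bonds carry this step: C2-O8 forms and C5-O8 breaks, so the hydroxyl group leaves the imine carbon C5 and arrives at the alkene carbon C2. The reactant `[H]/N=[C:5]([OH:8])\[C:1](C)=[CH:2]\C` holds O8 on C5, with C5 joined to C1 and C1 joined to C2 by a double bond. In the product `C[CH:2]([OH:8])[C:1](C)=[C:5]=N` the oxygen stands on C2. C1-C2 drops to a single bond, and C5-C1 rises to a double bond, which leaves C5 doubly bonded on both sides, to C1 and to nitrogen. At the saddle point the reacting atoms C5, C1, C2 and O8 form a ring of four atoms.

The saddle point and the minima on both sides were optimised at B3LYP-D3(BJ)/def2-SVP in the gas phase; every other level enters as a single point on those geometries. What this case can show is limited to these levels and this one saddle point. How high is the barrier, and how far does the number depend on the level at which it is quoted?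

As a convention for what follows, energies are given in electronic energy at B3LYP-D3(BJ)/def2-SVP in the gas phase, unless something else is named, and a barrier is counted from the minimum at the reactant end of the path.

The dispersion term is taken by itself: at B3LYP-D3(BJ)/def2-SVP, in electronic energy, the D3(BJ) dispersion term moves the barrier, counted from the minimum at the reactant end of the path, by 0.4 kcal/mol, which counts as about the same. For the next level in the series, going from B3LYP-D3(BJ)/def2-SVP to M06-2X/def2-TZVP//B3LYP-D3(BJ)/def2-SVP, in electronic energy in the gas phase, raises the barrier, counted from the minimum at the reactant end of the path, by 2.7 kcal/mol. For the remaining one, going from B3LYP-D3(BJ)/def2-SVP to ωB97M-V/def2-TZVP//B3LYP-D3(BJ)/def2-SVP, in electronic energy in the gas phase, moves the barrier, counted from the minimum at the reactant end of the path, by 0.1 kcal/mol, which counts as about the same.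

With the shifts stated, the barriers themselves can be set side by side: the barrier in electronic energy above the minimum at the reactant end of the path in the gas phase, always with the saddle point and the minima on both sides as optimised at B3LYP-D3(BJ)/def2-SVP, comes to 74.9 kcal/mol at B3LYP-D3(BJ)/def2-SVP, 74.5 kcal/mol at B3LYP/def2-SVP, 77.6 kcal/mol at M06-2X/def2-TZVP and 75.0 kcal/mol at ωB97M-V/def2-TZVP.

What separates the two minima at the ends of the path? At the geometry's own level the calculation finds a 26.9 kcal/mol reaction energy in electronic energy between the minima at the two ends of the path at B3LYP-D3(BJ)/def2-SVP in the gas phase. Leaving the dispersion term out yields a 26.6 kcal/mol reaction energy in electronic energy between the minima at the two ends of the path at B3LYP/def2-SVP//B3LYP-D3(BJ)/def2-SVP in the gas phase. The third level in the series returns a 24.9 kcal/mol reaction energy in electronic energy between the minima at the two ends of the path at M06-2X/def2-TZVP//B3LYP-D3(BJ)/def2-SVP in the gas phase. The series closes with a 25.5 kcal/mol reaction energy in electronic energy between the minima at the two ends of the path at ωB97M-V/def2-TZVP//B3LYP-D3(BJ)/def2-SVP in the gas phase.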